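`CS(=O)(=O)[N:4]=[N+:2]=[N-:6].COB(OC)[C:5]#[CH:7]`

How does replacing the ethyl group on C5 by a dimethoxyboryl group change the barrier and the transition state when a terminal alkyne adds to a sulfonyl azide? The reaction as drawn is `CS(=O)(=O)[N:4]=[N+:2]=[N-:6].COB(OC)[C:5]#[CH:7]>>COB(OC)[c:5]1[n:6][n:2][n:4](S(C)(=O)=O)[cH:7]1`. The methylsulfonyl group sits on N4, one end of the azide chain, and N6 is the terminal nitrogen at the other end. C7 carries a hydrogen in both members. C5 carries the group that varies: in the dimethoxyboryl member a boron with two methoxy groups stands there. The ethyl member has `[CH:7]#[C:5]CC` as its alkyne. N4-C7 forms and N6-C5 forms, and C5 is one of the atoms that take on a new bond. The change therefore sits directly on a reacting atom.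

The forecaster mistakenly reasoned that the sulfonyl group would make N4 the electrophilic end of the azide, when that end is in fact the terminal nitrogen, N6. It reasoned that the empty p orbital on boron would sit in conjugation with the triple bond. The forecaster wrongly expected this to leave C5 electrophilic and C7 nucleophilic (such conjugation makes the far carbon, C7, the electrophilic one), and it pictured N6 meeting C5 and N4 meeting C7 on those mistaken terms. Boron should also soak up negative character developing at C5. The ethyl group should offer no such way to delocalize charge. The methoxy groups should damp the acceptor strength of boron, and the forecaster expected a gain that would be real yet limited. The forecaster concluded that the dimethoxyboryl member would have the lower barrier.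

What follows is electronic energy at ωB97M-V/def2-TZVP on geometries from B3LYP-D3(BJ)/def2-SVP in the gas phase, with each barrier counted from the separated molecules, wherever nothing else is named. The blind forecast that the dimethoxyboryl member would have the lower barrier holds: the barrier in electronic energy above the separated molecules at ωB97M-V/def2-TZVP//B3LYP-D3(BJ)/def2-SVP in the gas phase for the ethyl member, 19.8 kcal/mol, is higher than that for the dimethoxyboryl member, 17.4 kcal/mol. On the size of the gap, the blind forecast of 3.0 kcal/mol for the gap by which the dimethoxyboryl member would lie below the other, both barriers taken in electronic energy above the separated molecules at ωB97M-V/def2-TZVP//B3LYP-D3(BJ)/def2-SVP in the gas phase, came out 0.6 kcal/mol too large, which counts as a hit. In the calculation, the barrier in electronic energy above the separated molecules at ωB97M-V/def2-TZVP//B3LYP-D3(BJ)/def2-SVP in the gas phase of the ethyl member lies 2.4 kcal/mol above that of the dimethoxyboryl member. Beside these stands a second pair of barriers: the barrier in electronic energy above the separated molecules at B3LYP-D3(BJ)/def2-SVP in the gas phase for the dimethoxyboryl member, 11.2 kcal/mol, is lower than that for the ethyl member, 13.9 kcal/mol.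

Now the transition states. The group stands on C5. The next bond to ask about is N6-C5. N6-C5 at the transition state of the dimethoxyboryl member, 2.25 Å, is longer than that bond at the transition state of the ethyl member, 2.19 Å. The bond at the other end of the azide is N4-C7. N4-C7 at the transition state of the ethyl member, 2.19 Å, is longer than that bond at the transition state of the dimethoxyboryl member, 2.08 Å. Inside the dimethoxyboryl member, N6-C5 at the transition state of the dimethoxyboryl member, 2.25 Å, is longer than N4-C7, 2.08 Å. Inside the ethyl member, N4-C7 at the transition state of the ethyl member, 2.19 Å, and N6-C5, 2.19 Å, are about the same.

Bond orders come next: the bond orders are of Wiberg's kind, in the IAO basis, at B3LYP-D3(BJ)/def2-SVP. In these terms, at the transition state of the dimethoxyboryl member, N4-C7 and N6-C5 are about equally far along, and at the transition state of the ethyl member, N6-C5 and N4-C7 are about equally far along. Across the pair, the two members are about the same in the share of its change in bond order that N4-C7 has made and the share of its change in bond order that N6-C5 has made, all at the transition state. On the position along the path, the transition state is early in both members. At the end of the step, the reaction energy in electronic energy between the separate, relaxed molecules of the two sides at ωB97M-V/def2-TZVP//B3LYP-D3(BJ)/def2-SVP in the gas phase for the dimethoxyboryl member, -63.6 kcal/mol, is higher than that for the ethyl member, -66.2 kcal/mol.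

Does the N4-C7 distance at the transition state go along with the barrier here?

In this pair the lower barrier in electronic energy above the separated molecules at ωB97M-V/def2-TZVP//B3LYP-D3(BJ)/def2-SVP in the gas phase goes with the shorter N4-C7 distance at the transition state.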